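Question: how does the transfer of two hydrogen atoms from `CCO` to `CC(=O)C(N)=O` run along its path, where does its transition state lie, and how high is its barrier?

Read the structures as drawn. In `CC(=O)[C:9](=[O:1])[NH2:10]` the carbon C9 carries a double bond to O1, the amino nitrogen N10 and, as its third neighbour, the carbon of an acetyl group. In `C[CH2:4][OH:3]` the carbon C4 carries a methyl group, the hydrogen H4 and the oxygen O3, and O3 carries H3. The products are `C[CH:4]=[O:3]` and `CC(=O)[CH:9]([OH:1])[NH2:10]`. Two bonds form and two bonds break. C4-H4 breaks and H4-C9 forms, which moves H4 from carbon to carbon. O3-H3 breaks and H3-O1 forms, which moves H3 from oxygen to oxygen. C4-O3 rises to a double bond, and C9-O1 drops to a single bond. Six of the named atoms, namely C4, H4, C9, O1, H3 and O3, form a ring at the transition state, and N10 stands outside that ring.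

What would one expect from the structures alone? The forecaster reasoned that the cyclic arrangement lets both hydrogen atoms move through a single transition state, and it reasoned that an ionic intermediate would find no support in a medium that cannot steady separated charges. The forecaster thought that the nitrogen lone pair feeds into the carbonyl group and makes C9 a poor electrophile, while the neighbouring ketone group was thought to offset this only in part. The forecaster judged O1 a good acceptor for a proton, so H3 should be set up next to O1 from the start. H3-O1 was therefore expected to change before C4-H4, and the breaking of C4-H4 was expected to carry the main cost. The forecaster assumed that exchanging a strong amide carbonyl group for single bonds would make the step cost energy, so the transition state should lie toward the product end. An uncatalysed transfer to such a carbon should meet a high barrier.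

Now the calculation. Two conventions come ahead of the numbers: what follows is electronic energy at B3LYP-D3(BJ)/def2-SVP in the gas phase wherever nothing else is named, with each barrier counted from the complex of the two partners, and by bond order is meant the Wiberg bond order in the IAO basis, by charge the IAO charge.

Look at the ring of six atoms where both hydrogen atoms stand between their old and new partners: at 51% of the stretch of the path in which the bonds change the electronic energy at B3LYP-D3(BJ)/def2-SVP in the gas phase is 46.8 kcal/mol above the complex of the two partners, with H4-C9 at 1.39 Å (bond order 0.41), H3-O1 at 1.12 Å (0.52), C4-H4 at 1.34 Å (0.48), O3-H3 at 1.30 Å (0.35). On the location of the saddle point, the transition state comes at 53% of the stretch of the path in which the bonds change. The top of the path is a barrier in electronic energy above the complex of the two partners at B3LYP-D3(BJ)/def2-SVP in the gas phase that comes to 46.9 kcal/mol. Single-point energies on the same geometries yield a barrier in electronic energy above the complex of the two partners at ωB97M-V/def2-TZVP//B3LYP-D3(BJ)/def2-SVP in the gas phase that comes to 50.0 kcal/mol.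

The next thing to look at is the product end, where the former H4 sits on C9 and the former H3 on O1: at 97% of the stretch of the path in which the bonds change the electronic energy at B3LYP-D3(BJ)/def2-SVP in the gas phase is 37.5 kcal/mol above the complex of the two partners, with H4-C9 at 1.13 Å (bond order 0.80), H3-O1 at 0.99 Å (0.76), C4-H4 at 1.78 Å (0.09), O3-H3 at 1.67 Å (0.11).

Do the two transfers show a sequence? For the carbon-to-carbon transfer, C4-H4 is half changed at 51% of the stretch of the path in which the bonds change, and H4-C9 is half changed at 53% of that stretch. For the oxygen-to-oxygen transfer, H3-O1 is half changed at 45% of that stretch, and O3-H3 is half changed at 46% of that stretch.

Turning to the sequence: the blind forecast that H3-O1 would change before C4-H4 along the path has the numbers leaning in its favour: they put H3-O1 ahead, though not by enough on every measure for a firm call. The forecast that the path would run in one stage holds: the path has a single stage. As to where the saddle point sits, the forecast that the transition state would be late holds: judged by how far the bond changes have come, the transition state is late. For the height of the climb, the blind forecast of 39.0 kcal/mol for the barrier in electronic energy above the complex of the two partners at B3LYP-D3(BJ)/def2-SVP in the gas phase lies 7.9 kcal/mol under the calculated value.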